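Start with the groups on the reacting atoms in `CC[N-:9]/[N+:8](C)=[N:2]/C.C[C:4]#[CH:5]>>CC[N:9]1[N:8](C)[N:2](C)[CH:5]=[C:4]1C`: an ethyl group on N9, a methyl group on N8, a methyl group on N2, a methyl group on C4 and a hydrogen on C5. As drawn, from left to right, this step is a 1,3-dipolar cycloaddition of an azimine to an alkyne. In the azimine the three nitrogens stand in a chain, with N8 in the middle. N9 carries a formal negative charge, N8 carries a formal positive charge, and N2 is double-bonded to N8. The alkyne is propyne, with C5 as its terminal carbon. Two bonds form. N2-C5 joins the methyl-bearing nitrogen at the end of the chain to the carbon with the hydrogen, and N9-C4 joins the ethyl-bearing nitrogen to the methyl-bearing carbon. N2-N8 drops to a single bond, and C4-C5 goes from the triple bond of the alkyne to a double bond. The product is a five-membered ring of N9, N8, N2, C5 and C4. It has no formal charges, and each of its three nitrogens has three single bonds. All barriers rest on electronic energies from B3LYP-D3(BJ)/def2-SVP; every structure stays as optimised in the gas phase; a solvent model changes the energy alone; the zero of every barrier is the separated molecules. In the gas phase this step's barrier is 23.6 kcal/mol; in a conductor-like polarizable continuum model of acetonitrile it is 23.4 kcal/mol, a shift of -0.2 kcal/mol with the change of medium. Among the steps counted for the class, 406 in all, the shifts centre on a median of +3.6 kcal/mol, with eight of ten inside +1.4 kcal/mol to +5.9 kcal/mol; this step, itself counted, lies below that span. Turning to a further step of this class, its barrier in the gas phase plus 3.6 kcal/mol stands for the one in the conductor-like model of acetonitrile; the margin on that is 2.3 kcal/mol (so far does the span reach from its median); such a margin leaves the continuum model's own error aside; at 2.3 kcal/mol the margin is over half of the median's 3.6 kcal/mol: the rule says which way the barrier shifts rather than how far. Taking this step as the case, 23.6 kcal/mol plus 3.6 kcal/mol is 27.2 kcal/mol, while the conductor-like model of acetonitrile gives 23.4 kcal/mol, and that leaves 3.8 kcal/mol, outside the margin; the barrier in the gas phase, left as it is, lies 0.2 kcal/mol from the value computed in the conductor-like model of acetonitrile: nearer than the rule's estimate.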